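`COc1ccc([C:2]#[N+:9][CH2-:4])cc1.FC(F)(F)[C:1]#[CH:3]`

The bonds to be made are C2-C1 and C4-C3, and no bond has to be broken outright in the reaction `COc1ccc([C:2]#[N+:9][CH2-:4])cc1.FC(F)(F)[C:1]#[CH:3]>>COc1ccc([C:2]2=[N:9][CH2:4][CH:3]=[C:1]2C(F)(F)F)cc1`. C2 is the carbon that carries the methoxyphenyl ring, with the methoxy group para to it, and a triple bond joins it to N9. N9 is in turn joined to C4, a methylene end. As drawn, N9 bears a formal positive charge and C4 a formal negative one, and the product bears neither. The other reactant is a terminal alkyne: C1 carries the trifluoromethyl group and C3 carries one hydrogen.

The labels fix the pairing. The ring-bearing C2 bonds to the trifluoromethyl-bearing C1, and the methylene carbon C4 bonds to the hydrogen-bearing C3. Both new bonds belong to the same step. No hydrogen changes its place: C3 holds its one hydrogen and C4 its two on both sides of the arrow. C1-C3 drops to a double bond, and the triple bond at N9 appears as a double bond in the product. C4-N9 is drawn single on both sides. The product holds a five-membered ring of four carbons and one nitrogen. Going round that ring from N9, the atoms run C4, C3, C1, C2 and back to N9.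

No structure was relaxed in a solvent: each number there rests on single points at the gas-phase geometries and is set against the gas phase; energies are electronic, at B3LYP-D3(BJ)/def2-SVP, the barrier counted from the complex of the two partners; 0.5 kcal/mol or less counts as about the same. For the formation of C2-C1 and C4-C3, the calculation gives a barrier of 3.1 kcal/mol in the gas phase. For acetonitrile, the conductor-like model lowers the barrier by 0.2 kcal/mol; SMD lowers it by 0.1 kcal/mol: both count as about the same as in the gas phase. For toluene, the conductor-like model lowers the barrier by 0.1 kcal/mol; SMD lowers it by 0.1 kcal/mol: both count as about the same as in the gas phase. In the conductor-like model the barrier comes out about the same in acetonitrile and in toluene: 0.1 kcal/mol apart. The trifluoromethyl group stays on C1 and the methoxy group stays on its ring from one side of the arrow to the other. The charges are IAO charges. The labelled atoms are C1 and C3, the two alkyne carbons, C2, the carbon bearing the methoxyphenyl ring, N9, the nitrogen, and C4, the methylene carbon; at them C2-C1 and C4-C3 form and C1-C3 drops to a double bond. At the transition state the labelled atoms bear about as much charge, signs aside, as at the reactant end of the path. Of every 100 steps computed alike whose labelled atoms bear about as much charge, signs aside, at the transition state, acetonitrile in the conductor-like model lowers the barrier in 51, leaves it about the same in 33 and raises it in 16: this step is one of the 33 with about the same barrier; in SMD acetonitrile leaves this step's barrier about the same.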